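`C[S@@:6](=[O:1])[CH2:7][CH2:3]C=O>>C[S:6][OH:1].O=C[CH:3]=[CH2:7]`

`C[S@@:6](=[O:1])[CH2:7][CH2:3]c1cccc(C#N)c1>>C[S:6][OH:1].N#Cc1cccc([CH:3]=[CH2:7])c1`

One class holds both reactions shown: taken from left to right as drawn, either one is a sulfoxide syn elimination.

One swap separates the two: the group on C3. The formyl member has a formyl group there; the 3-cyanophenyl member has a phenyl ring carrying a cyano group at its meta position. Left-hand side, in both: a single molecule, a methyl sulfoxide whose sulfur S6 carries O1 and C7, with C7 joined to C3 and H3 sitting on C3. Right-hand side, in both: two molecules. One has S6 with its methyl group and O1, with the former H3 on O1. The other has C3 and C7 with the varied group, and no sulfur.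

Bond changes, told once for both members. H3-O1 forms. H3-C3 breaks. C7-S6 breaks. C3-C7 rises to a double bond. The sulfur-oxygen bond is drawn double on the left and single on the right.

Position of the group: on each side it stands on C3, an atom whose bonds change, and next to C7. In the formyl member the formyl carbon is bonded to C3 directly. In the 3-cyanophenyl member a ring carbon is bonded to C3, and the cyano group stands further off, two ring bonds from that carbon.

Both reaction energies are defined alike: the difference between the separate, relaxed molecules of the two sides, with the left-hand side subtracted; the reaction energies compared are electronic ones, for the gas phase; a difference of 1.0 kcal/mol or less is too close to call; above that, the lower reaction energy is the more negative or less positive one; at neither level is a structure relaxed again: reactants and products stand as optimised at B3LYP-D3(BJ)/def2-SVP.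

Taken at B3LYP-D3(BJ)/def2-SVP, the reaction energy is 11.4 kcal/mol in the formyl member's case and 11.4 kcal/mol in the 3-cyanophenyl member's; the two are the same to the tenth: too close to call.

The formyl member has a reaction energy of 17.4 kcal/mol at ωB97M-V/def2-TZVP, the 3-cyanophenyl member one of 18.6 kcal/mol; the difference comes to 1.2 kcal/mol, and the lower value belongs to the formyl member.

Subtracting the formyl member's reaction energy from the 3-cyanophenyl member's gives the energy of a formal exchange: the 3-cyanophenyl member's reaction forwards, the formyl member's backwards.

On going from B3LYP-D3(BJ)/def2-SVP to ωB97M-V/def2-TZVP the reaction energy of the formyl member shifts by +6.0 kcal/mol, the one of the 3-cyanophenyl member by +7.2 kcal/mol: the difference goes from 0.0 kcal/mol to +1.2 kcal/mol, a change of 1.2 kcal/mol.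

For this class the count runs over 72 pairs, which draw on 66 reactions: one reaction energy shifts by 6.3 kcal/mol and a pair's difference by 1.0 kcal/mol (median sizes); in eight pairs out of ten the difference changes by 1.6 kcal/mol at most; 47 pairs can be ranked at B3LYP-D3(BJ)/def2-SVP, and at ωB97M-V/def2-TZVP the ranking is unchanged in 38, reversed in none and lost, as too close, in 9; the pairs counted for the class include this pair.

Given a further pair from this class, no correction is applied: the difference at B3LYP-D3(BJ)/def2-SVP is taken over at ωB97M-V/def2-TZVP, and eight times out of ten that misses by 1.6 kcal/mol or less; the lower member stays the lower in 38 of 47 pairs that can be ranked; one reaction energy alone shifts by 6.3 kcal/mol in the median, at least double the 1.0 kcal/mol of a difference; the 1.6 kcal/mol reflects how the differences scatter, not how accurate either level is.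

This pair: a change of 1.2 kcal/mol in the difference, within the 1.6 kcal/mol that covers eight pairs in ten; the call is too close at B3LYP-D3(BJ)/def2-SVP; at ωB97M-V/def2-TZVP the lower reaction energy belongs to the formyl member.

How often such an estimate holds was counted on some computed cases of the class; for further cases it may hold less often.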